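Notes for later, groups first, straight off the drawing: `[CH:9]#[N+:8][NH-:5].C[C:4](C1CC1)=[CH2:1]>>C[C@@:4]1(C2CC2)[NH:5][N:8]=[CH:9][CH2:1]1`. The step drawn here, read from left to right, is a 1,3-dipolar cycloaddition of a nitrile imine to an alkene.

In the nitrile imine, C9 carries one hydrogen and a triple bond to N8, N8 has the formal positive charge, and N5 carries one hydrogen and the formal negative charge. The alkene is unsymmetrical: C1 is a methylene end with two hydrogens, and C4 bears a methyl group and a cyclopropyl ring. Two bonds form: C9-C1 joins the carbon end of the nitrile imine to the methylene end, and N5-C4 joins its nitrogen end to the substituted alkene carbon. C1-C4 drops to a single bond, and C9-N8 is drawn as a double bond in the product. The product is a neutral five-membered ring, with C4 drawn in one configuration.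

All barriers rest on electronic energies from B3LYP-D3(BJ)/def2-SVP; the geometries are those optimised in the gas phase, and a solvent model enters by single-point energies on them; a barrier is counted from the separated molecules. The barrier of this step is 4.9 kcal/mol in the gas phase, 7.7 kcal/mol in a conductor-like polarizable continuum model of acetonitrile, a shift of +2.8 kcal/mol with the change of medium. Looking at all 217 counted steps of this class, the shift of the barrier has +2.2 kcal/mol as its median and +1.4 kcal/mol to +3.0 kcal/mol as the span of eight in ten; this step is one of the counted; it lies within that span. As for a further step of this class, add 2.2 kcal/mol to the value in the gas phase, and the result estimates that step's barrier in the conductor-like model of acetonitrile, the margin being 0.8 kcal/mol (so far does the span reach from its median); no error of a continuum model is in that margin, only the spread of the shift. Taking this step as the case, 4.9 kcal/mol plus 2.2 kcal/mol is 7.1 kcal/mol, while the conductor-like model of acetonitrile gives 7.7 kcal/mol, so that 0.6 kcal/mol lies between the two, inside the margin; without the 2.2 kcal/mol of the rule the gap is 2.8 kcal/mol.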